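`[N-:7]=[N+:8]=[O:5].COC(OC)[CH:1]=[C:6](C)C>>COC(OC)[C@H:1]1[O:5][N:8]=[N:7][C:6]1(C)C`

`[N-:7]=[N+:8]=[O:5].CC(C)O[CH:1]=[C:6](C)C>>CC(C)O[C@H:1]1[O:5][N:8]=[N:7][C:6]1(C)C`

Taken from left to right as drawn, the one reaction is a 1,3-dipolar cycloaddition of nitrous oxide to an alkene and so is the other.

One group is swapped between these two reactions: the dimethoxymethyl member carries a dimethoxymethyl group on C1, the isopropoxy member an isopropoxy group on that same carbon. On the left-hand side of each stand two separate molecules. One is nitrous oxide, the open chain N7, N8, O5, with a positive formal charge on N8 and a negative one on N7. The other is the alkene, with a double bond C1-C6; C1 carries the swapped group and one hydrogen, and C6 carries two methyl groups. On the right-hand side of each stands one molecule, a five-membered ring running C1, O5, N8, N7, C6 and back to C1. The bond changes are the same in both members. O5-C1 is a new bond, and N7-C6 is a new bond. O5-N8 drops to a single bond, and C1-C6 drops to a single bond. The formal charges on N7 and N8 are gone. On both sides the swapped group sits directly on C1, an atom whose bonds change. In the dimethoxymethyl member C1 is bonded to the group's central carbon, which bears two methoxy groups; in the isopropoxy member C1 is bonded to the group's oxygen, which bears the isopropyl part.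

Gas phase and electronic energy are common to the four reaction energies; structures are not part of the comparison: reactants and products are those optimised at B3LYP-D3(BJ)/def2-SVP for both levels; lower means further towards the negative; at 1.0 kcal/mol or less apart, two reaction energies are too close to call; one definition serves both members: right-hand side less left-hand side, taken between the separate, relaxed molecules of the two sides.

At M06-2X/def2-TZVP the reaction energy of the dimethoxymethyl member is -13.6 kcal/mol and that of the isopropoxy member -15.4 kcal/mol: the isopropoxy member is lower in reaction energy by 1.8 kcal/mol.

Taken at ωB97M-V/def2-TZVP, the reaction energy is -16.0 kcal/mol in the dimethoxymethyl member's case and -18.3 kcal/mol in the isopropoxy member's: a difference of 2.3 kcal/mol, and the isopropoxy member lies lower.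

The difference, the isopropoxy member's reaction energy less the dimethoxymethyl member's, is itself a reaction energy: that of a formal exchange, the isopropoxy member's reaction run forwards and the dimethoxymethyl member's run backwards.

On going from M06-2X/def2-TZVP to ωB97M-V/def2-TZVP the reaction energy of the dimethoxymethyl member shifts by -2.4 kcal/mol, the one of the isopropoxy member by -2.9 kcal/mol: the difference goes from -1.8 kcal/mol to -2.3 kcal/mol, a change of 0.5 kcal/mol.

For this class the count runs over 107 pairs, which draw on 124 reactions: a pair's difference changes by a median of 0.2 kcal/mol, against 2.4 kcal/mol for a reaction energy alone, both as sizes; in eight pairs out of ten the change is 0.4 kcal/mol or less; a lower member is named at M06-2X/def2-TZVP in 69 pairs; at ωB97M-V/def2-TZVP that member stays lower in 67, gives way in none, and the call is too close in 2; this pair was itself counted.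

For one more pair from the class, take the difference as it stands at M06-2X/def2-TZVP and use that value at ωB97M-V/def2-TZVP: eight pairs out of ten stay within 0.4 kcal/mol; the lower member stays the lower in 67 of 69 pairs that can be ranked; single reaction energies are shifted at least twice as much, 2.4 kcal/mol against 0.2 kcal/mol in the median; what is measured is the change of level, not the error of either level.

Carried over unchanged, this pair's difference would be off by 0.5 kcal/mol, outside the 0.4 kcal/mol allowed; at M06-2X/def2-TZVP as at ωB97M-V/def2-TZVP, the lower reaction energy belongs to the isopropoxy member.

How often such an estimate holds was counted on some computed cases of the class; for further cases it may hold less often.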